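`C[C:5](C)=[S+:1][O-:7].CC(=O)N(C)C[C:4]#[CH:2]`

Five reacting atoms make up the ring in which the bonds change: C5, S1 and O7 of `C[C:5](C)=[S+:1][O-:7]`, and C4 and C2 of `CC(=O)N(C)C[C:4]#[CH:2]`. On the sulfur-containing molecule, C5 carries two methyl groups and a double bond to S1, and S1 bears O7, with a formal positive charge on S1 and a formal negative charge on O7. On the other molecule, C4 and C2 share a triple bond; C2 is the terminal carbon and bears a hydrogen, while C4, the substituted carbon, is joined to a methylene group on the amide nitrogen. The chain of C5, S1 and O7 has two ends, C5 and O7, and the triple bond has two ends as well, so two pairings are open. In one, the substituted carbon at carbon path, C5-C4 forms and O7-C2 forms, as in `C[C:5](C)=[S+:1][O-:7].CC(=O)N(C)C[C:4]#[CH:2]>>CC(=O)N(C)C[C:4]1=[CH:2][O:7][S:1][C:5]1(C)C`, ending at `CC(=O)N(C)C[C:4]1=[CH:2][O:7][S:1][C:5]1(C)C`. In the other, the substituted carbon at oxygen path, C5-C2 forms and O7-C4 forms, as in `C[C:5](C)=[S+:1][O-:7].CC(=O)N(C)C[C:4]#[CH:2]>>CC(=O)N(C)C[C:4]1=[CH:2][C:5](C)(C)[S:1][O:7]1`, ending at `CC(=O)N(C)C[C:4]1=[CH:2][C:5](C)(C)[S:1][O:7]1`. In both, C5-S1 drops to a single bond and C4-C2 drops to a double bond. Each product holds a five-membered ring with one sulfur, one oxygen and three carbons.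

How far have the new bonds come at each transition state? How high is each barrier? Where do the charges on the reacting atoms differ between the two transition states?

For the bond progress and charges below, by bond order is meant the Wiberg bond order in the IAO basis, by charge the IAO charge, at B3LYP-D3(BJ)/def2-SVP. Progress along the carbon-to-carbon pairing comes next. C5-C4 has covered 31% of the way to its product bond order at the transition state of the substituted carbon at carbon path, and O7-C2 has covered 31% of the way to its product bond order. C5-C4 and O7-C2 are about equally far along at the transition state of the substituted carbon at carbon path. The other pairing has its own two bonds to follow. C5-C2 has covered 36% of the way to its product bond order at the transition state of the substituted carbon at oxygen path, and O7-C4 has covered 25% of the way to its product bond order. Along the way from reactants to products, the transition state is early in both paths.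

Now the height of each saddle point. What follows is electronic energy at ωB97M-V/def2-TZVP on geometries from B3LYP-D3(BJ)/def2-SVP in the gas phase wherever nothing else is named, with each barrier counted from the separated molecules. In the calculation, from the substituted carbon at oxygen path to the substituted carbon at carbon path the barrier in electronic energy above the separated molecules at ωB97M-V/def2-TZVP//B3LYP-D3(BJ)/def2-SVP in the gas phase goes up by 2.6 kcal/mol, from 20.8 kcal/mol to 23.4 kcal/mol. The substituted carbon at oxygen path is favoured over the substituted carbon at carbon path, of the paths computed. The same two saddle points also appear on a second energy scale: the calculation has an 11.1 kcal/mol barrier in electronic energy above the separated molecules at B3LYP-D3(BJ)/def2-SVP in the gas phase on the substituted carbon at oxygen path. Beside it stands a 12.1 kcal/mol barrier in electronic energy above the separated molecules at B3LYP-D3(BJ)/def2-SVP in the gas phase on the substituted carbon at carbon path.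

What of the two products? The reaction energy in electronic energy between the separate, relaxed molecules of the two sides at ωB97M-V/def2-TZVP//B3LYP-D3(BJ)/def2-SVP in the gas phase on the substituted carbon at oxygen path, -51.2 kcal/mol, and that on the substituted carbon at carbon path, -50.5 kcal/mol, are about the same.

The charges come next, atom by atom. On the carbon that carries the methyl groups, the charge on C5 at the transition state of the substituted carbon at oxygen path, -0.08 e, and that at the transition state of the substituted carbon at carbon path, -0.09 e, are about the same. Which charges do C2 and C4 carry? The calculation has C2 with a charge of -0.26 e at the transition state of the substituted carbon at oxygen path and C4 with a charge of 0.03 e. The other orientation has C4 with a charge of -0.12 e at the transition state of the substituted carbon at carbon path and C2 with a charge of -0.12 e. The oxygen remains. The charge on O7 at the transition state of the substituted carbon at carbon path, -0.69 e, is more positive than that at the transition state of the substituted carbon at oxygen path, -0.73 e. Does the charge on O7 go along with the barrier in this pair?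

In this pair the lower barrier in electronic energy above the separated molecules at ωB97M-V/def2-TZVP//B3LYP-D3(BJ)/def2-SVP in the gas phase goes with the more negative charge on O7 at the transition state.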